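What can you say about this barrier before anything is computed for this molecule? Begin with the drawings and let them set the questions.

The reactant is `C/[C:2](=[N:6]/[NH:1]O)[CH2:5]C`. Look at C2 in it. It carries a methyl group, the ethyl group that begins at C5, and a double bond to N6. N6 is bonded on to N1, and N1 holds a hydroxyl group and the hydrogen H1. The products are `C[CH3:5]` and `C[C-:2]=[N+:6]=[N:1]O`. Which bonds must change? C5-C2 breaks, so the ethyl group leaves C2. N1-H1 breaks as well. C5-H1 forms, and that new bond turns the departing ethyl group into ethane. What stays behind is drawn with a negative formal charge on C2 and a positive one on N6. One molecule goes in and two come out, in a single step.

How high is the climb for this? You need a convention before you hear an energy: energies are given in electronic energy at ωB97M-V/def2-TZVP//B3LYP-D3(BJ)/def2-SVP in the gas phase, unless something else is named, and a barrier is counted from the minimum at the reactant end of the path. For this step the calculation finds an 85.7 kcal/mol barrier in electronic energy above the minimum at the reactant end of the path at ωB97M-V/def2-TZVP//B3LYP-D3(BJ)/def2-SVP in the gas phase. And where does the path end? The two products come with a reaction energy of 42.6 kcal/mol in electronic energy between the minima at the two ends of the path at ωB97M-V/def2-TZVP//B3LYP-D3(BJ)/def2-SVP in the gas phase.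

Now step back to the opening question. Without that calculation, you can still lean on relatives of this reaction. What makes them relatives, and how many were counted?

The class is defined by the bonds that form, break and change their bond order (C5-H1 forms, C5-C2 and N1-H1 break, and N1-N6 changes its bond order), by one reactant molecule and by the RGD1 data set, computed anew at B3LYP-D3(BJ)/def2-SVP; nothing else is shared by rule. The numbers of the class are counted over 30 of the reactions of this class from the RGD1 data set that we have computed anew, each with a path of our own that joins its two ends.

The anchor that you take from them is a median barrier of the class of 74.1 kcal/mol in electronic energy above the minimum at the reactant end of the path. How does that serve for our molecule? Here the class card's estimate of 74.0 kcal/mol for the barrier in electronic energy above the minimum at the reactant end of the path at ωB97M-V/def2-TZVP//B3LYP-D3(BJ)/def2-SVP in the gas phase, made without this reaction, came out 11.7 kcal/mol too low. How far can you trust such a card at all? Its own test gives a mean absolute error of 8.5 kcal/mol for the card's own estimate of the barrier in electronic energy (the median of the other members), each member left out in turn, and for 13% of the members the left-out estimate lies within two kcal/mol of the calculated barrier.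

The same game can be played with the geometry of the saddle point. Take the breaking carbon-carbon bond to begin with. The class shows a median C5-C2 length of 2.46 Å at the transition states of the class. For our case the class card's estimate of 2.46 Å for C5-C2 at the transition state, made without this reaction, came out 0.21 Å too long, and the optimised saddle point has C5-C2 at 2.25 Å at the transition state.

What about the hydrogen on its way from N1 to C5? Among the relatives you find a 10th-percentile N1-H1 length of 1.21 Å at the transition states of the class and a 90th-percentile N1-H1 length of 1.40 Å. For this reaction the class card's estimate of 1.26 Å for N1-H1 at the transition state, made without this reaction, came out 0.09 Å too short, against the computed N1-H1 at 1.35 Å at the transition state. On the carbon side the class has a 10th-percentile C5-H1 length of 1.32 Å at the transition states of the class. Here the class card's estimate of 1.44 Å for C5-H1 at the transition state, made without this reaction, came out 0.12 Å too long, and the saddle point itself shows C5-H1 at 1.32 Å at the transition state.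

How far has the hydrogen travelled, counted by bonding instead of by distance? A word on the yardstick: bond orders are Wiberg bond orders in the IAO basis, at B3LYP-D3(BJ)/def2-SVP. By that yardstick N1-H1 and C5-H1 are about equally far along at the transition state, and this is a central transition state.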